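`C1CC1[S-:6].CC(C)[S:7][S:5]C`

Note to self: the two bonds to track are S6-S5 and S5-S7, and everything below hangs on this drawing: `C1CC1[S-:6].CC(C)[S:7][S:5]C>>C[S:5][S:6]C1CC1.CC(C)[S-:7]`. S6-S5 forms and S5-S7 breaks in the same step, with S5 the atom that swaps one sulfur neighbour for another. The step drawn here, read from left to right, is a thiol-disulfide exchange, in which a thiolate attacks one sulfur of a disulfide and the other sulfur leaves as a thiolate. This calculation treats one thiolate anion and one disulfide in a continuum model of the solvent, with no explicit solvent molecule and with no thiol or added base.

Sorting out who is who: partner A is `[S-:6]C1CC1`, which bears S6, and partner B is `C[S:5][S:7]C(C)C`, which bears S5 and S7. Partner A carries a three-membered carbon ring and a formal negative charge. On partner B, S5 holds a methyl group and S7 an isopropyl group. On the product side the negative charge stands on S7, and S5 is bonded to S6 and its methyl group.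

Open points for this walk: how long are the two bonds at the saddle point, where does it lie between the two ends of the path, which partner hands over electrons, what does it cost to bend each partner into shape, and how high is the climb?

Geometry comes first, with the ends of the path as a ruler. The path has S5-S7 at 2.09 Å at the reactant end of the path and S6-S5 at 2.10 Å at the product end of the path. The saddle point itself, with a single imaginary frequency of 145i cm-1, has 2.45 Å for S6-S5 and 2.58 Å for S5-S7 at the transition state. Within that mode, S6-S5 makes up 44% of the stretching of the two forming and breaking bonds in the imaginary mode, and S5-S7 makes up 56% of the stretching of the two forming and breaking bonds in the imaginary mode.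

For the next question, by bond order is meant the Wiberg bond order in the IAO basis, by charge the IAO charge, at B3LYP-D3(BJ)/ma-def2-SVP (with p functions on hydrogen). How far has each bond come? S6-S5 has covered 54% of the way to its product bond order at the transition state, and S5-S7 has covered 56% of the way to its product bond order. The two forming and breaking bonds have made 55% of their change in bond order on average. Placing the point on the path, this is a central transition state.

Now the electrons: which partner gives them? On the attacking sulfur the calculation has S6 with a charge of -0.86 e at the reactant end of the path and S6 with a charge of -0.36 e at the transition state. On the sulfur that leaves, the counterpart is S7 with a charge of -0.05 e at the reactant end of the path and S7 with a charge of -0.51 e at the transition state. Per molecule, partner A has given up 0.58 e of charge at the transition state, and partner B has taken up 0.58 e of charge at the transition state. Which orbital pairing lies closer? The gap from the HOMO of partner A to the LUMO of partner B at B3LYP-D3(BJ)/ma-def2-SVP (with p functions on hydrogen), 4.0 eV, is smaller than the gap from the HOMO of partner B to the LUMO of partner A at B3LYP-D3(BJ)/ma-def2-SVP (with p functions on hydrogen), 7.2 eV.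

Now the energies. The level is ωB97M-V/def2-TZVP//B3LYP-D3(BJ)/ma-def2-SVP (with p functions on hydrogen) in a conductor-like polarizable continuum model of water, the energies are given in free energy (harmonic, 1 M) and a barrier is counted from the separated molecules, unless something else is named; the geometries were optimised in that medium too. How high is the climb? The calculation arrives at a barrier that comes to 19.9 kcal/mol in free energy (harmonic, 1 M) above the separated molecules at ωB97M-V/def2-TZVP//B3LYP-D3(BJ)/ma-def2-SVP (with p functions on hydrogen) in a conductor-like polarizable continuum model of water.

Then the bending cost, in electronic energy: what does each partner pay at the saddle point, and what do the two get back from each other? The 0.3 kcal/mol of electronic energy to distort partner A, the 21.8 kcal/mol of electronic energy to distort partner B and the electronic interaction energy of -19.3 kcal/mol between them add up to the barrier of 2.8 kcal/mol in electronic energy above the separated molecules at B3LYP-D3(BJ)/ma-def2-SVP (with p functions on hydrogen) in a conductor-like polarizable continuum model of water.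

Where does the step end? It closes with a reaction energy of 1.0 kcal/mol in free energy (harmonic, 1 M) between the separate, relaxed molecules of the two sides at ωB97M-V/def2-TZVP//B3LYP-D3(BJ)/ma-def2-SVP (with p functions on hydrogen) in a conductor-like polarizable continuum model of water.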